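`O=C[C:7]1([C:1](=O)[N:2]=[N+:5]=[N-:4])CC1`

I start with what stands around the reacting atoms. C7 is a carbon of a three-membered ring, and its two ring partners are methylene groups. C7 also carries a formyl group and the carbonyl carbon C1. C1 is joined to C7 on one side and to N2 on the other. N2 carries N5, and N5 carries N4, with a positive formal charge on N5 and a negative one on N4.

Here is the step: `O=C[C:7]1([C:1](=O)[N:2]=[N+:5]=[N-:4])CC1>>[N:4]#[N:5].O=C[C:7]1([N:2]=[C:1]=O)CC1`. As drawn, from left to right, this step is a Curtius rearrangement.

I read the changes off the drawing. C7-N2 forms. C7-C1 breaks. N2-N5 breaks. C1-N2 rises to a double bond. N4 and N5 leave as `N#N`. C1 keeps its oxygen, so the new group on C7 runs through N2 to C1 and ends in that oxygen. The formyl group and the ring stay on C7.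

I take the saddle point and the minima on both sides as optimised at B3LYP-D3(BJ)/def2-SVP. Every other level is a single point on those geometries. Three things are open. How high is the barrier? How far does it differ from level to level? How much energy separates the two ends of the step?

Barriers are counted from the reactant at its lowest located minimum; unless something else is named they are given in electronic energy, in the gas phase, at B3LYP-D3(BJ)/def2-SVP.

I begin with the shifts, and I take the dispersion term on its own. At B3LYP-D3(BJ)/def2-SVP, in electronic energy, the D3(BJ) dispersion term moves the barrier, counted from the reactant at its lowest located minimum, by 0.4 kcal/mol, which counts as about the same. Now I go through the other levels one at a time. Set against B3LYP-D3(BJ)/def2-SVP, M06-2X/def2-TZVP//B3LYP-D3(BJ)/def2-SVP lowers the barrier, counted from the reactant at its lowest located minimum, by 4.2 kcal/mol, both in electronic energy in the gas phase. I move on to the next name. Set against B3LYP-D3(BJ)/def2-SVP, PBE0-D3(BJ)/def2-TZVP//B3LYP-D3(BJ)/def2-SVP moves the barrier, counted from the reactant at its lowest located minimum, by 1.0 kcal/mol, which counts as about the same, both in electronic energy in the gas phase. One shift remains. Set against B3LYP-D3(BJ)/def2-SVP, ωB97X-D/def2-TZVP//B3LYP-D3(BJ)/def2-SVP lowers the barrier, counted from the reactant at its lowest located minimum, by 3.6 kcal/mol, both in electronic energy in the gas phase.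

What are the barriers themselves? With the saddle point and the minima on both sides kept as optimised at B3LYP-D3(BJ)/def2-SVP, the barrier in electronic energy above the reactant at its lowest located minimum in the gas phase comes to 40.3 kcal/mol at B3LYP-D3(BJ)/def2-SVP, 40.0 kcal/mol at B3LYP/def2-SVP, 36.2 kcal/mol at M06-2X/def2-TZVP, 39.4 kcal/mol at PBE0-D3(BJ)/def2-TZVP and 36.7 kcal/mol at ωB97X-D/def2-TZVP.

Now the two ends of the step, `[N-]=[N+]=NC(=O)C1(C=O)CC1` on one side and its two products on the other. The calculation puts the step at a reaction energy of -43.1 kcal/mol in electronic energy between the separate, relaxed molecules of the two sides at B3LYP-D3(BJ)/def2-SVP in the gas phase. Beside that I write a reaction energy of -46.2 kcal/mol in electronic energy between the separate, relaxed molecules of the two sides at B3LYP/def2-SVP//B3LYP-D3(BJ)/def2-SVP in the gas phase. Then comes a reaction energy of -51.0 kcal/mol in electronic energy between the separate, relaxed molecules of the two sides at M06-2X/def2-TZVP//B3LYP-D3(BJ)/def2-SVP in the gas phase. Next I note a reaction energy of -42.9 kcal/mol in electronic energy between the separate, relaxed molecules of the two sides at PBE0-D3(BJ)/def2-TZVP//B3LYP-D3(BJ)/def2-SVP in the gas phase. I finish on a reaction energy of -49.7 kcal/mol in electronic energy between the separate, relaxed molecules of the two sides at ωB97X-D/def2-TZVP//B3LYP-D3(BJ)/def2-SVP in the gas phase.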